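I start with the drawing: `O=C(C(F)(F)F)[C:11]1=C[CH:6]=[CH:5][CH2:4][CH2:9]1.O=C1OC(=O)[CH:10]=[CH:3]1>>O=C(C(F)(F)F)[c:11]1c[cH:6][cH:5][cH:4][cH:9]1.O=C1OC(=O)[CH2:10][CH2:3]1`. The six-membered ring on the left carries a carbonyl group on C11, and that carbonyl bears a trifluoromethyl group. C9 sits right next to C11 and holds H9. C4 is the next ring carbon along from C9 and holds H4. In the other molecule, C3 and C10 are the two alkene carbons, and each of them carries a carbonyl group of the five-membered anhydride ring.

Now I read off what changes between the two sides. H4-C4 breaks and H4-C3 forms. C9-H9 breaks and H9-C10 forms. That makes two bonds broken and two formed. C3-C10 drops to a single bond. C4-C9 gains double-bond character, and the ring on the right is a benzene ring.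

The step drawn here, read from left to right, is a transfer of two hydrogens from a dihydroarene to an alkene, drawn as one step.

The saddle point and the minima on both sides were optimised at B3LYP-D3(BJ)/def2-SVP. Every other level here is a single point on those geometries. I have two questions. How high is the barrier at each level? How far does each value stand from the value at the geometry's own level?

Energies are given in electronic energy at B3LYP-D3(BJ)/def2-SVP in the gas phase, unless something else is named, and a barrier is counted from the separated molecules. I begin with the geometry's own level. The calculation finds a barrier in electronic energy above the separated molecules at B3LYP-D3(BJ)/def2-SVP in the gas phase that comes to 20.3 kcal/mol. For the step as a whole, it has a reaction energy of -35.8 kcal/mol in electronic energy between the separate, relaxed molecules of the two sides at B3LYP-D3(BJ)/def2-SVP in the gas phase.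

I keep the structures as they are and take the next level. What does the barrier come to there? The computed answer is a barrier in electronic energy above the separated molecules at B3LYP/6-31G(d)//B3LYP-D3(BJ)/def2-SVP in the gas phase that comes to 30.3 kcal/mol. The two sides of the step are then separated by a reaction energy of -35.7 kcal/mol in electronic energy between the separate, relaxed molecules of the two sides at B3LYP/6-31G(d)//B3LYP-D3(BJ)/def2-SVP in the gas phase. I note the shift and move on: going from B3LYP-D3(BJ)/def2-SVP to B3LYP/6-31G(d)//B3LYP-D3(BJ)/def2-SVP, in electronic energy in the gas phase, raises the barrier, counted from the separated molecules, by 10.0 kcal/mol.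

Now I change the level again, on the same structures. What is the barrier here? These single points yield a barrier in electronic energy above the separated molecules at PBE0-D3(BJ)/def2-SVP//B3LYP-D3(BJ)/def2-SVP in the gas phase that comes to 16.9 kcal/mol. For the two sides, I get a reaction energy of -36.7 kcal/mol in electronic energy between the separate, relaxed molecules of the two sides at PBE0-D3(BJ)/def2-SVP//B3LYP-D3(BJ)/def2-SVP in the gas phase. Going from B3LYP-D3(BJ)/def2-SVP to PBE0-D3(BJ)/def2-SVP//B3LYP-D3(BJ)/def2-SVP, in electronic energy in the gas phase, lowers the barrier, counted from the separated molecules, by 3.4 kcal/mol.

One last level remains, still on the same structures. What stands at the saddle point now? The calculation has a barrier in electronic energy above the separated molecules at PBE0-D3(BJ)/def2-TZVP//B3LYP-D3(BJ)/def2-SVP in the gas phase that comes to 20.4 kcal/mol. The step as a whole comes with a reaction energy of -35.5 kcal/mol in electronic energy between the separate, relaxed molecules of the two sides at PBE0-D3(BJ)/def2-TZVP//B3LYP-D3(BJ)/def2-SVP in the gas phase. Going from B3LYP-D3(BJ)/def2-SVP to PBE0-D3(BJ)/def2-TZVP//B3LYP-D3(BJ)/def2-SVP, in electronic energy in the gas phase, moves the barrier, counted from the separated molecules, by 0.1 kcal/mol, which counts as about the same. Outside that comparison, ωB97M-V/def2-TZVP, which benchmarks usually find more accurate, gives this step a barrier of 31.5 kcal/mol on the same geometries.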